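`C=C[N:3]=[N+:6]=[N-:4].C1C[CH:5]=[C:7](C2OCCO2)C1`

Student: What changes in this reaction when the group on N3 goes from cyanomethyl to vinyl?

Tutor: Begin with the bonds, and read them off the vinyl reaction as drawn, `C=C[N:3]=[N+:6]=[N-:4].C1C[CH:5]=[C:7](C2OCCO2)C1>>C=C[N:3]1[N:6]=[N:4][C@:7]2(C3OCCO3)CCC[C@H:5]12`. N3-C5 and N4-C7 form. C5-C7 drops to a single bond, and N3-N6 drops to a single bond. None of the bonds as drawn breaks, and the product carries a new five-membered ring. Now put the cyanomethyl reaction beside it, `N#CC[N:3]=[N+:6]=[N-:4].C1C[CH:5]=[C:7](C2OCCO2)C1>>N#CC[N:3]1[N:6]=[N:4][C@:7]2(C3OCCO3)CCC[C@H:5]12`. The two differ in one group and in nothing else, and the other partner stays the same. The group stands directly on N3, an atom that gains a bond in this step.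

That leaves some open questions. How high is the barrier in each member? What happens at the transition state, around N3 and around the other reacting atoms? And where does each member end up?

Take the energies to start with. The level is ωB97M-V/def2-TZVP//B3LYP-D3(BJ)/def2-SVP in the gas phase, the energies are given in electronic energy and a barrier is counted from the separated molecules, unless something else is named. Across this pair, from the cyanomethyl member to the vinyl member the barrier in electronic energy above the separated molecules at ωB97M-V/def2-TZVP//B3LYP-D3(BJ)/def2-SVP in the gas phase goes up by 2.1 kcal/mol, from 15.7 kcal/mol to 17.8 kcal/mol.

Now look at each transition state in turn. Charges are IAO charges and bond orders are Wiberg bond orders in the IAO basis, at B3LYP-D3(BJ)/def2-SVP. As for the place on the path, the transition state is early in both members.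

N3 carries the changed group, and it is one end of the new bond N3-C5. What charge does that atom hold at the saddle point? The charge on N3 at the transition state of the vinyl member, -0.18 e, is more positive than that at the transition state of the cyanomethyl member, -0.23 e.

Then move along the ring to N4, C5 and C7, and to the two new bonds N3-C5 and N4-C7. How far have these bonds come, and how evenly? The two members are about the same in the mean share of their change in bond order that the two forming bonds have made, the charge on N4, the charge on C5, the charge on C7 and the synchronicity, all at the transition state.

Next, go to the end of the step, where both products have their new ring closed. The reaction energy in electronic energy between the separate, relaxed molecules of the two sides at ωB97M-V/def2-TZVP//B3LYP-D3(BJ)/def2-SVP in the gas phase for the cyanomethyl member, -39.6 kcal/mol, and that for the vinyl member, -39.8 kcal/mol, are about the same.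

One more comparison remains, and you can judge it for yourself: set a second pair of barriers beside the first. In the calculation, the barrier in electronic energy above the separated molecules at B3LYP-D3(BJ)/def2-SVP in the gas phase for the vinyl member, 10.8 kcal/mol, is higher than that for the cyanomethyl member, 8.7 kcal/mol.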